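`O[C@H:8]1[CH2:4][CH2:6][C@H:1]1O`

In the ring of C8, C4, C6 and C1, where the bonds change, what does the step `O[C@H:8]1[CH2:4][CH2:6][C@H:1]1O>>[CH2:4]=[CH2:6].O/[CH:8]=[CH:1]\O` do, and how far is its barrier corrected? What changes in this step is this: two carbon-carbon bonds break and two carbon-carbon single bonds become double bonds; the class of this step holds steps that start from one molecule, taken from two public data sets and computed anew, that share one pattern of such changes with it. In the steps of one class the same bonds change and the same ones share an atom; the members have at most 10 non-hydrogen atoms. The reactant is a cyclobutane diol, a four-membered carbon ring drawn with single bonds throughout. C8 and C1 are neighbouring ring carbons, each bearing one hydroxyl group and one hydrogen, and the two hydroxyl groups are drawn cis. C4 and C6 are the two methylene carbons, bonded to each other on the opposite edge of the ring. The two ring bonds that join the hydroxyl-bearing pair to the methylene pair are lost: C8-C4 breaks and C6-C1 breaks. These two bonds stand opposite each other in the ring. C8-C1 rises to a double bond, and C4-C6 rises to a double bond. One molecule gives two. C4 and C6 now bear two hydrogens each and make up ethene, and C8 and C1 make up an ene-diol, with one hydroxyl group and one hydrogen on each carbon and the hydroxyl groups cis across the new double bond. The two barriers are taken from the minimum at the reactant end of the path; one level serves throughout, B3LYP-D3(BJ)/def2-SVP in the gas phase, for geometries and harmonic frequencies too; in this class one molecule passes through the saddle point. At absolute zero the vibrations still hold energy, the zero-point energy; its change up to the saddle point corrects the electronic barrier. This step has an electronic barrier of 90.8 kcal/mol; with zero-point energy it stands at 86.4 kcal/mol: a correction of -4.4 kcal/mol. Four in five of 63 counted steps of the class show a correction from -4.4 kcal/mol to -2.0 kcal/mol, median -3.1 kcal/mol; this step's correction lies at the lower end of that range. With only the electronic barrier of a further step in hand: take off 3.1 kcal/mol, keep 1.3 kcal/mol as margin; at least four of five counted steps lay inside. For this step the median correction gives 87.7 kcal/mol, the computed barrier 86.4 kcal/mol: a gap of 1.3 kcal/mol, inside the margin.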